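`CC(C)[C:6](C)=[C:4]=O.FC(F)[CH:3]=[O:5]`

What does the group on C6 do to the step in which `[O:5]=[CH:3]C(F)F` adds to `C[C:6](=[C:4]=O)C(C)C` and to `COC(C)=C=O`?

The single change sits on C6: in `C[C:6](=[C:4]=O)C(C)C` that atom bears an isopropyl group beside its methyl group, and in `CO[C:6](C)=[C:4]=O` a methoxy group takes the place of the isopropyl group. Everything else is identical, including the other reactant. C6 is itself a reacting atom: C6-C3 forms, and C4-O5 forms at the neighbouring carbon. C6-C4 drops to a single bond, and C3-O5 drops to a single bond. The product in both cases holds a four-membered ring.

How high is the barrier for each member? What becomes of the bond at C6 and of the other new bond at the saddle point, and how evenly do the two form?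

For the energies, energies are given in electronic energy at ωB97M-V/def2-TZVP//B3LYP-D3(BJ)/def2-SVP in the gas phase, unless something else is named, and a barrier is counted from the separated molecules. From the methoxy member to the isopropyl member the barrier in electronic energy above the separated molecules at ωB97M-V/def2-TZVP//B3LYP-D3(BJ)/def2-SVP in the gas phase goes up by 2.7 kcal/mol, from 19.7 kcal/mol to 22.4 kcal/mol.

Now the transition state of each member, taken bond by bond. The group sits on C6, and attention goes to C6-C3, the new bond at that atom. In the optimised structures, C6-C3 at the transition state of the methoxy member, 2.13 Å, is longer than that bond at the transition state of the isopropyl member, 2.02 Å. The neighbouring atom C4 carries the other new bond. For this one, C4-O5 at the transition state of the methoxy member, 2.06 Å, is shorter than that bond at the transition state of the isopropyl member, 2.14 Å.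

How far have the two bonds come? Bond orders are Wiberg bond orders in the IAO basis, at B3LYP-D3(BJ)/def2-SVP, and the mean share of their change in bond order that the two forming bonds have made at the transition state of the methoxy member, 30%, and that at the transition state of the isopropyl member, 34%, are about the same. Within one member, at the transition state of the isopropyl member, C4-O5 is less advanced than C6-C3. How evenly do the two bonds change across the pair? The synchronicity at the transition state of the methoxy member, 0.84, is larger than that at the transition state of the isopropyl member, 0.65. As for the position on the path, the transition state is early in both members.

Where does the step end? Both members close the ring, and the reaction energy in electronic energy between the separate, relaxed molecules of the two sides at ωB97M-V/def2-TZVP//B3LYP-D3(BJ)/def2-SVP in the gas phase for the methoxy member, -47.9 kcal/mol, is lower than that for the isopropyl member, -38.4 kcal/mol.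

How does the C6-C3 distance at the transition state go with the barrier in this pair?

In this pair the lower barrier in electronic energy above the separated molecules at ωB97M-V/def2-TZVP//B3LYP-D3(BJ)/def2-SVP in the gas phase goes with the longer C6-C3 distance at the transition state.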